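`CC(=O)OC[C:8](COC/[CH:9]=[CH:1]/[CH:3]=[CH2:2])=[CH2:6]`

The bonds to be made are C2-C6 and C9-C8, in the step `CC(=O)OC[C:8](COC/[CH:9]=[CH:1]/[CH:3]=[CH2:2])=[CH2:6]>>CC(=O)OC[C@:8]12COC[C@@H:9]1[CH:1]=[CH:3][CH2:2][CH2:6]2`. C6-C8, C1-C9 and C2-C3 each drop to a single bond, and C3-C1 rises to a double bond. A chain of two methylene groups around an ether oxygen links C8 to C9, so C9-C8 closes a five-membered ring. The six-membered ring of the product holds C8, C9, C1, C3, C2 and C6. As drawn, from left to right, this step is an intramolecular Diels-Alder reaction.

At which level was this path located? The saddle point and the minima on both sides were optimised at B3LYP-D3(BJ)/def2-SVP in the gas phase, and every other level here is a single point on those geometries. The ring fusion at the saddle point is trans.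

How far does the barrier differ from level to level, and how high is it at each one? And what is the reaction energy at each? What follows is electronic energy at B3LYP-D3(BJ)/def2-SVP in the gas phase wherever nothing else is named, with each barrier counted from the reactant at its lowest located minimum.

The levels that keep the functional of the geometry come first, one basis set after another. In electronic energy in the gas phase, the change from B3LYP-D3(BJ)/def2-SVP to B3LYP-D3(BJ)/6-31G(d)//B3LYP-D3(BJ)/def2-SVP moves the barrier, counted from the reactant at its lowest located minimum, by 0.1 kcal/mol, which counts as about the same. In electronic energy in the gas phase, the change from B3LYP-D3(BJ)/def2-SVP to B3LYP-D3(BJ)/def2-TZVP//B3LYP-D3(BJ)/def2-SVP raises the barrier, counted from the reactant at its lowest located minimum, by 1.4 kcal/mol.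

What happens with a second functional, again on two basis sets? In electronic energy in the gas phase, the change from B3LYP-D3(BJ)/def2-SVP to M06-2X/6-311+G(d,p)//B3LYP-D3(BJ)/def2-SVP raises the barrier, counted from the reactant at its lowest located minimum, by 3.0 kcal/mol. In electronic energy in the gas phase, the change from B3LYP-D3(BJ)/def2-SVP to M06-2X/def2-TZVP//B3LYP-D3(BJ)/def2-SVP raises the barrier, counted from the reactant at its lowest located minimum, by 3.8 kcal/mol.

The remaining level has a third functional on the basis set of the geometry. In electronic energy in the gas phase, the change from B3LYP-D3(BJ)/def2-SVP to ωB97X-D/def2-SVP//B3LYP-D3(BJ)/def2-SVP raises the barrier, counted from the reactant at its lowest located minimum, by 3.7 kcal/mol.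

That settles the differences. How high is the barrier itself? Taking the levels in the same order, the barrier in electronic energy above the reactant at its lowest located minimum in the gas phase, always with the saddle point and the minima on both sides as optimised at B3LYP-D3(BJ)/def2-SVP, comes to 21.7 kcal/mol at B3LYP-D3(BJ)/def2-SVP, 21.7 kcal/mol at B3LYP-D3(BJ)/6-31G(d), 23.2 kcal/mol at B3LYP-D3(BJ)/def2-TZVP, 24.7 kcal/mol at M06-2X/6-311+G(d,p), 25.6 kcal/mol at M06-2X/def2-TZVP and 25.5 kcal/mol at ωB97X-D/def2-SVP.

Last comes the energy of the product relative to the reactant, level by level. The calculation gives a -31.1 kcal/mol reaction energy in electronic energy between the separate, relaxed molecules of the two sides at B3LYP-D3(BJ)/def2-SVP in the gas phase and a -30.7 kcal/mol reaction energy in electronic energy between the separate, relaxed molecules of the two sides at B3LYP-D3(BJ)/6-31G(d)//B3LYP-D3(BJ)/def2-SVP in the gas phase. Next stand a -25.6 kcal/mol reaction energy in electronic energy between the separate, relaxed molecules of the two sides at B3LYP-D3(BJ)/def2-TZVP//B3LYP-D3(BJ)/def2-SVP in the gas phase and a -33.4 kcal/mol reaction energy in electronic energy between the separate, relaxed molecules of the two sides at M06-2X/6-311+G(d,p)//B3LYP-D3(BJ)/def2-SVP in the gas phase. The series ends with a -31.8 kcal/mol reaction energy in electronic energy between the separate, relaxed molecules of the two sides at M06-2X/def2-TZVP//B3LYP-D3(BJ)/def2-SVP in the gas phase and a -39.5 kcal/mol reaction energy in electronic energy between the separate, relaxed molecules of the two sides at ωB97X-D/def2-SVP//B3LYP-D3(BJ)/def2-SVP in the gas phase.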